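`COC(=O)[c:6]1[n:1][n:8][cH:5][n:11][n:10]1.CO[C:2]#[CH:3]`

A methyl ester group sits on C6 of the ring in `COC(=O)[c:6]1[n:1][n:8][cH:5][n:11][n:10]1`, and a hydrogen sits on C5; the ring neighbours of C6 are N1 and N10, those of C5 are N8 and N11. In `CO[C:2]#[CH:3]` a methoxy group sits on C2 and a hydrogen on C3. The product as drawn is `COC(=O)[C@:6]12[N:1]=[N:8][C@H:5]([N:11]=[N:10]1)[C:2](OC)=[CH:3]2`. C6-C3 and C5-C2 are the new bonds, so the ester-bearing carbon joins the hydrogen-bearing end of the alkyne, and the ring carbon with the hydrogen joins the methoxy-bearing end. In the product, C3-C2, N1-N8 and N10-N11 are all drawn as double bonds. As drawn, from left to right, this step is a Diels-Alder reaction of an azine with an alkyne.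

How high is the barrier of this step? From which point is it counted, and how far does the number move when that point changes? How far does it move when the same structures are taken to other levels of theory? Any answer needs a convention: the level is ωB97M-V/def2-TZVP//B3LYP-D3(BJ)/def2-SVP in the gas phase, the energies are given in electronic energy and a barrier is counted from the separated molecules, unless something else is named. On that count the step has a 13.6 kcal/mol barrier in electronic energy above the separated molecules at ωB97M-V/def2-TZVP//B3LYP-D3(BJ)/def2-SVP in the gas phase.

The two molecules also form a complex, a minimum at the reactant end of the path, and this offers a second starting point. Counted from there, the step has a 19.9 kcal/mol barrier in electronic energy above the complex of the two partners at ωB97M-V/def2-TZVP//B3LYP-D3(BJ)/def2-SVP in the gas phase. The distance between the two zeros can also be stated for the level of the geometries. Counted from the complex of the two partners the barrier in electronic energy at B3LYP-D3(BJ)/def2-SVP in the gas phase is 8.4 kcal/mol higher than counted from the separated molecules. One caution: in a basis of this size each partner borrows the other's basis functions once the two are close, which lowers the complex and the transition state by a few kcal/mol against the separated molecules (basis-set superposition).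

The next question concerns the level of theory. For this step, one set of structures, the saddle point and the minima on both sides as optimised at B3LYP-D3(BJ)/def2-SVP, gives a barrier in electronic energy above the separated molecules in the gas phase of 9.7 kcal/mol at B3LYP-D3(BJ)/def2-SVP, 15.9 kcal/mol at B3LYP/6-31G(d), 8.1 kcal/mol at B3LYP-D3(BJ)/6-31G(d), 9.2 kcal/mol at PBE0-D3(BJ)/def2-TZVP and 13.6 kcal/mol at ωB97M-V/def2-TZVP. Three shifts can be read against the geometry's own level. First, in electronic energy in the gas phase, the change from B3LYP-D3(BJ)/def2-SVP to B3LYP/6-31G(d)//B3LYP-D3(BJ)/def2-SVP raises the barrier, counted from the separated molecules, by 6.2 kcal/mol. Next, in electronic energy in the gas phase, the change from B3LYP-D3(BJ)/def2-SVP to B3LYP-D3(BJ)/6-31G(d)//B3LYP-D3(BJ)/def2-SVP lowers the barrier, counted from the separated molecules, by 1.6 kcal/mol. Finally, in electronic energy in the gas phase, the change from B3LYP-D3(BJ)/def2-SVP to PBE0-D3(BJ)/def2-TZVP//B3LYP-D3(BJ)/def2-SVP moves the barrier, counted from the separated molecules, by 0.5 kcal/mol: the two values count as about the same.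

Where does the step lead? The step has a -44.6 kcal/mol reaction energy in electronic energy between the minima at the two ends of the path at B3LYP-D3(BJ)/def2-SVP in the gas phase. It also has a -47.5 kcal/mol reaction energy in electronic energy between the minima at the two ends of the path at ωB97M-V/def2-TZVP//B3LYP-D3(BJ)/def2-SVP in the gas phase.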